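`C[N:5]1[C:3](=[O:10])[C:7](=[O:6])[CH:2]=[C:4]1c1ccc(F)cc1`

Two bonds have to break here, N5-C3 and C3-C7, and none has to form; look for them in the reaction as drawn: `C[N:5]1[C:3](=[O:10])[C:7](=[O:6])[CH:2]=[C:4]1c1ccc(F)cc1>>C/[N:5]=[C:4](\c1ccc(F)cc1)[CH:2]=[C:7]=[O:6].[C-:3]#[O+:10]`. The step drawn here, read from left to right, is a loss of carbon monoxide from a pyrrole-2,3-dione to an imidoylketene.

Start with the reactant, `C[N:5]1[C:3](=[O:10])[C:7](=[O:6])[CH:2]=[C:4]1c1ccc(F)cc1`. It is a five-membered ring. Walk round it and you meet N5, C3, C7, C2 and C4, and C4 is bonded back to N5. What does each of those atoms carry? N5 carries a methyl group. C3 carries O10 as a carbonyl oxygen, and it stands between N5 and C7. C7 carries O6, also as a carbonyl oxygen, so the two carbonyl carbons C3 and C7 are direct neighbours in the ring. C2 carries one hydrogen and is joined by a double bond to C4. C4 carries a phenyl ring with a fluorine para to the bond to C4, and C4 is the ring atom bonded to N5 on the other side from C3.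

Now, which atoms leave? C3 and O10, and nothing else. Cut N5-C3 and C3-C7 and that one carbon departs from the ring with its oxygen, as `[C-:3]#[O+:10]`. C3-O10 is a double bond in the reactant and a triple bond in that small molecule. What is left of the ring? An open chain, `C/[N:5]=[C:4](/[CH:2]=[C:7]=[O:6])c1ccc(F)cc1`, running from N5 through C4 and C2 to C7. Walk along its double bonds. N5-C4 rises to a double bond, and N5 is then bonded to its methyl group and to C4 alone. C2-C4 drops to a single bond. C7-C2 rises to a double bond. C7-O6 is drawn double on both sides, so C7 ends up with two double bonds, one to C2 and one to O6. And the groups on the chain? The methyl group stays on N5, the fluorophenyl group on C4 and the hydrogen on C2. The reactant side of the step is one molecule, the product side two.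

Counted from the minimum at the reactant end of the path, the energies are electronic, at B3LYP-D3(BJ)/def2-SVP in the gas phase; how far a bond has come is measured by the share made of its change in Wiberg bond order from end to end of the path. This step's barrier is 45.3 kcal/mol and its reaction energy +38.1 kcal/mol. The saddle point has N5-C3 at 2.08 Å (bond order 0.33) and C3-C7 at 2.30 Å (bond order 0.23). The 182 steps of its class, computed alike, have a median of 74% for how far the two breaking bonds have come at the saddle point, and eight of ten lie between 71% and 77%; here it is 73% on the mean: this step lies inside that span. Halved at the median of their reaction energies, +37.8 kcal/mol, these steps show a median of 73% at the saddle points of the less uphill half and of 75% in the other half: in this class the bonds have come less far at the saddle points of the less uphill steps; this step is of the more uphill half. Three classes, computed alike and ordered by their median reaction energies, each with that median and, behind it, the median of how far the bonds have come at its saddle points: a 1,3-dipolar cycloaddition of a nitrile ylide to a nitrile, 32 steps: -57.0 kcal/mol, 23%; a 6 pi electrocyclic ring closure, 176 steps: -22.7 kcal/mol, 40%; this step's class, 182 steps: +37.8 kcal/mol, 74%. In this step's class the bonds have come within 3 points of the class's median in eight of ten or more of the steps: so much to allow for on a next step of the class; less far the less uphill that next step is. B3LYP-D3(BJ)/def2-SVP puts this step's reaction energy too high: on the same geometries ωB97M-V/def2-TZVP gives +29.0 kcal/mol. At ωB97M-V/def2-TZVP the median reaction energy for this step's class would be about +29 kcal/mol in place of +37.8 kcal/mol.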